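Start with what sits on the reacting atoms in `[CH2:3]=[NH+:4][CH2-:1].C[C:9](C)=[CH:8]C1CC1>>C[C:9]1(C)[CH2:3][NH:4][CH2:1][C@@H:8]1C1CC1`. The step drawn here, read from left to right, is a 1,3-dipolar cycloaddition of an azomethine ylide to an alkene. The ylide `[CH2:3]=[NH+:4][CH2-:1]` has no carbon substituents at all: C1 and C3 are both methylene ends, and N4, between them, bears one hydrogen. As drawn, N4 carries the formal positive charge, C1 carries the formal negative charge, and C3 is double-bonded to N4. The alkene `C[C:9](C)=[CH:8]C1CC1` is unsymmetrical: C9 bears two methyl groups, while C8 bears one hydrogen and a cyclopropyl group. Two bonds form, C3-C9 and C1-C8. C3-N4 drops to a single bond, and C9-C8 drops to a single bond. The new ring in `C[C:9]1(C)[CH2:3][NH:4][CH2:1][C@@H:8]1C1CC1` has five atoms: C9, C3, N4, C1 and C8. In it N4 is a neutral amine nitrogen, C9 is a quaternary carbon, and C8 is a stereocentre as drawn. Both barriers are electronic energies in the gas phase, counted from the separated molecules, on geometries from B3LYP-D3(BJ)/def2-SVP. The barrier of this step: 5.0 kcal/mol at M06-2X/def2-TZVP; 4.6 kcal/mol at ωB97M-V/def2-TZVP; the move, -0.4 kcal/mol. In its class the 170 steps computed alike have a median move of -0.3 kcal/mol; eight of ten are found in the span from -0.8 kcal/mol to +0.1 kcal/mol: this step lies inside that span. Little comes from the class's median move, -0.3 kcal/mol, so look to the allowance; for a next step computed alike expect the barrier at ωB97M-V/def2-TZVP within 0.5 kcal/mol of its barrier at M06-2X/def2-TZVP plus the class's median: of the steps counted, eight of ten or more bear that out. If nothing is added, this step's barrier at M06-2X/def2-TZVP is 0.4 kcal/mol off the one at ωB97M-V/def2-TZVP; the class's median added gives a sum of 4.7 kcal/mol, 0.1 kcal/mol away: within the allowance. This step is not among the 170 steps counted.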